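Two bonds have to be made in `N#Cc1cccc([N:1]=[N+:3]=[N-:2])c1.O=[N+]([O-])[C:9]1=[CH:6]CCC1>>N#Cc1cccc([N:1]2[N:3]=[N:2][C@@:9]3([N+](=O)[O-])CCC[C@@H:6]23)c1`: N1-C6 and N2-C9. What has to give way for them? The drawing shows a double bond between C6 and C9 on the left and a single one on the right, so C6-C9 drops to a single bond, as does N1-N3. Look at the ends of each partner. In the azide, N1 carries the benzene ring with its cyano group, N3 stands in the middle with a formal positive charge, and N2 is the far end with a formal negative charge. In the other molecule, a ring of five carbons, C9 carries the nitro group and C6 carries a hydrogen. The new ring runs through N1, N3, N2, C9 and C6, has five members, and shares C6 and C9 with the carbon ring.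

The step drawn here, read from left to right, is a 1,3-dipolar cycloaddition of an azide to an alkene.

The saddle point and the minima on both sides were optimised at B3LYP-D3(BJ)/def2-SVP, and each further level is a single point on those geometries. Two things have to be known before anyone quotes a barrier for this step. How high is it at each level? And how many kilocalories separate those levels here, at this one saddle point?

Unless something else is named, barriers are counted from the separated molecules and given in electronic energy, in the gas phase, at B3LYP-D3(BJ)/def2-SVP. The climb starts with the level of the geometries, and the calculation gives a 10.4 kcal/mol barrier at B3LYP-D3(BJ)/def2-SVP in the gas phase, in electronic energy, above the separated molecules. A single point with a different functional and basis set returns an 18.7 kcal/mol barrier at M06-2X/def2-TZVP//B3LYP-D3(BJ)/def2-SVP in the gas phase, in electronic energy, above the separated molecules. The remaining single point comes out at a 13.9 kcal/mol barrier at PBE0-D3(BJ)/def2-TZVP//B3LYP-D3(BJ)/def2-SVP in the gas phase, in electronic energy, above the separated molecules.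

What about the far end of the step, where the new ring is closed? The level of the geometries assigns a reaction energy of -30.8 kcal/mol at B3LYP-D3(BJ)/def2-SVP in the gas phase, in electronic energy, between the separate, relaxed molecules of the two sides. The next single point assigns a reaction energy of -29.4 kcal/mol at M06-2X/def2-TZVP//B3LYP-D3(BJ)/def2-SVP in the gas phase, in electronic energy, between the separate, relaxed molecules of the two sides. The last one yields a reaction energy of -32.3 kcal/mol at PBE0-D3(BJ)/def2-TZVP//B3LYP-D3(BJ)/def2-SVP in the gas phase, in electronic energy, between the separate, relaxed molecules of the two sides.

Back to the saddle point, and to the question of size: how many kilocalories does each change of level amount to? Take the levels in the same order. In electronic energy in the gas phase, the change from B3LYP-D3(BJ)/def2-SVP to M06-2X/def2-TZVP//B3LYP-D3(BJ)/def2-SVP raises the barrier, counted from the separated molecules, by 8.3 kcal/mol. For the remaining level, in electronic energy in the gas phase, the change from B3LYP-D3(BJ)/def2-SVP to PBE0-D3(BJ)/def2-TZVP//B3LYP-D3(BJ)/def2-SVP raises the barrier, counted from the separated molecules, by 3.5 kcal/mol.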